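How far along its path does the saddle point of this step lie, how does that go with the reaction energy, and does the step stand with its class?

At the reactant end of the path, where no bond has started to change, the whole step stands as `C[C:4]#[N+:9][N-:6]/[CH:8]=[N:3]/C(F)(F)F>>C[c:4]1[n:9][n:6][cH:8][n:3]1C(F)(F)F`. The step drawn here, read from left to right, is a ring closure of an N-imidoyl nitrile imine to a 4H-1,2,4-triazole.

Read the reactant `C[C:4]#[N+:9][N-:6]/[CH:8]=[N:3]/C(F)(F)F` along its chain. A methyl group sits on C4. C4 is joined by a triple bond to N9, which carries the formal positive charge. N9 is joined by a single bond to N6, which carries the formal negative charge. N6 is joined by a single bond to C8, a carbon that bears one hydrogen atom. C8 is joined by a double bond to N3, and N3 bears the trifluoromethyl group. The reactant is an open chain of five atoms, C4, N9, N6, C8 and N3, with a substituent on each of its two ends.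

The atoms that have to meet are those two ends. C4 carries the methyl group and has N9 as its neighbour in the chain; N3 carries the trifluoromethyl group and has C8 as its neighbour.

The product `C[c:4]1[n:9][n:6][cH:8][n:3]1C(F)(F)F` is a five-membered ring of two carbon atoms and three nitrogen atoms. Going round it, the atoms stand in the sequence C4, N9, N6, C8, N3, and C4-N3 closes the ring. That is the one new bond of the step, and the drawing shows none that breaks. The other changes lie inside the old chain. C8-N3 drops to a single bond. N6-C8 rises to a double bond. C4-N9, a triple bond in the reactant, is a double bond in the product when the ring is written with alternating bonds. The formal charges on N9 and N6 are gone, and the product is drawn uncharged. The methyl group, the trifluoromethyl group and the hydrogen on C8 keep their places.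

Counted from the minimum at the reactant end of the path, the energies are electronic, at B3LYP-D3(BJ)/def2-SVP in the gas phase; how far a bond has come is measured by the share made of its change in Wiberg bond order from end to end of the path. The step has a barrier of 6.9 kcal/mol and a reaction energy of -41.4 kcal/mol. The saddle point in numbers: C4-N3 2.39 Å (bond order 0.19). There the forming bond has come 12% of its way; in its class, 39 steps computed alike, the median is 11% and eight of ten lie between 10% and 12%: this step lies at the upper edge of that span, within a point of its end. Of these steps the half with a reaction energy of -50.8 kcal/mol or under has its saddle points at a median of 11%, the other half at 11%: within a point of each other: in this class the two halves do not part; this step is of the less downhill half. Its class beside two others computed alike, in the order of their median reaction energies; each gives that median and the median of how far the bonds have come at the saddle points: this step's own class, 39 steps: -50.8 kcal/mol, 11%; 227 steps of the kind a 1,3-dipolar cycloaddition of an azimine to an alkene: -29.2 kcal/mol, 38%; 110 steps of the kind a Chugaev elimination: +5.0 kcal/mol, 46%. Eight of ten or more of the steps of this step's class keep within one point of its median; allow for as much on a next step of the class.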